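At the reactant end of the path two separate molecules lie side by side. The first is `CN(C)C(=O)[CH:1]=[N+:7]=[N-:2]`, in which C1 carries a hydrogen and a dimethylamide group and is drawn with a double bond to N7; N7 holds the formal positive charge and N2, at the open end of the chain, the formal negative one. The second is `NC(=O)[CH:5]=[CH2:6]`, an alkene whose C5 carries a primary amide group and whose C6 is an unsubstituted methylene end. The product is `CN(C)C(=O)[C@@H:1]1[N:7]=[N:2][C@@H:5](C(N)=O)[CH2:6]1`. It contains a ring of five atoms made up of C1, N7, N2, C5 and C6, with one amide group on C1 and the other on C5.

Comparing the two sides of the equation shows what must happen. C1-C6 forms, and N2-C5 forms. C1-N7 drops to a single bond, and C6-C5 drops to a single bond. The link N7-N2 is drawn double on both sides, and the formal charges on the two nitrogen atoms are gone in the product. The reacting atoms make a ring of five atoms at the transition state.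

Three questions are open. How high is the barrier? Where on the path does the transition state lie? Do the bond changes come in one stage or in several?

Two conventions are needed for the walk along the path. For the energies, unless something else is named, an energy here is an electronic energy at B3LYP-D3(BJ)/def2-SVP in the gas phase, and a barrier is counted from the complex of the two partners. For the bonds, bond orders are Wiberg bond orders in the IAO basis.

The place to start is the near end of the stretch, and the things to look at there are the two gaps that the new bonds will span, from C1 to C6 and from N2 to C5. 1% into the stretch of the path in which the bonds change, the electronic energy at B3LYP-D3(BJ)/def2-SVP in the gas phase stands at 8.5 kcal/mol above the complex of the two partners; C1-C6 is 2.64 Å long (bond order 0.07), N2-C5 is 2.71 Å long (0.04).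

The next place to look is the top of the energy profile, again with attention to the same two contacts. As for its position, the transition state comes at 39% of the stretch of the path in which the bonds change. At that point the computed structure is as follows: 39% into the stretch of the path in which the bonds change, the electronic energy at B3LYP-D3(BJ)/def2-SVP in the gas phase stands at 18.7 kcal/mol above the complex of the two partners; C1-C6 is 2.12 Å long (bond order 0.42), N2-C5 is 2.33 Å long (0.27). Judged by how far the bond changes have come, the transition state is early.

How far along the stretch does each new bond reach the midpoint of its change? According to the computed bond orders, C1-C6 is half changed at 44% of the stretch of the path in which the bonds change, and N2-C5 is half changed at 57% of that stretch. On the number of stages, along the path the bonds change in one stage.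

What remains is the product end, where the ring is closed and the two contacts have become ordinary ring bonds. 99% into the stretch of the path in which the bonds change, the electronic energy at B3LYP-D3(BJ)/def2-SVP in the gas phase stands at 14.0 kcal/mol below the complex of the two partners; C1-C6 is 1.56 Å long (bond order 0.96), N2-C5 is 1.59 Å long (0.90).

The height of the climb can now be stated. The path itself has a barrier in electronic energy above the complex of the two partners at B3LYP-D3(BJ)/def2-SVP in the gas phase that comes to 18.7 kcal/mol. A single-point energy on the same geometries yields a barrier in electronic energy above the complex of the two partners at ωB97M-V/def2-TZVP//B3LYP-D3(BJ)/def2-SVP in the gas phase that comes to 19.9 kcal/mol.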